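`[CoH:1]<-1(<-[P:3](C)(C)c2ccccc2)(<-[CH2:2]=[CH:4]1C/N=C(/c1ccccc1)n1c(C)cc(n1)C(OC)=O)(<-[C-]#[O+])<-[C-]#[O+]`

Next to the metal sit the hydrogen H1 and the alkene C2-C4, here in the step you asked about: `[CoH:1]<-1(<-[P:3](C)(C)c2ccccc2)(<-[CH2:2]=[CH:4]1C/N=C(/c1ccccc1)n1c(C)cc(n1)C(OC)=O)(<-[C-]#[O+])<-[C-]#[O+]>>[Co:1](<-[C-]#[O+])([C@@H:4](C/N=C(/c1ccccc1)n1nc(cc1C)C(OC)=O)[CH3:2])(<-[P:3](c1ccccc1)(C)C)<-[C-]#[O+]`

Your question was a short one: where does H1 go?

What happens here is a hydride shift from cobalt to the end carbon of a bound alkene. At the start Co1 holds dimethylphenylphosphine and two carbon monoxide ligands. The chain on C4 carries an imine with a phenyl group and a pyrazole ring, and that ring bears a methyl group and a methyl ester. A neural network potential named OrbMol v2 gave the geometries and energies; OrbMol v2 was fitted to ωB97M-V/def2-TZVPD, and a small network taught at this level on similar steps corrected geometries and energies alike. The complex was treated as a singlet at all three points, and one arrangement of the ligands was computed. At the start the alkene is already lined up with the bond from Co1 to H1. On Co1, P3 starts beside H1, and at the end it still stands beside H1.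

The forecaster saw the structures, the type of step, the method and a remark on the start, and no number. The forecaster read the start as a saturated, electron-rich cobalt hydride, its carbonyls drawing off density while the phosphine P3 made H1 more hydridic. It reasoned that little reorganisation was needed beyond rotation and slippage of the alkene, and it expected a low barrier. It judged that H1 would go to the unsubstituted terminus C2 while C4 stayed on cobalt as a secondary alkyl, with the side chain near the phosphine adding some steric strain. It weighed the phosphine's bulk, which might tighten the saddle, against its donation, which would help the hydride migrate. It reasoned that a strong cobalt-hydrogen bond and the alkene's hold on the metal were traded for a carbon-hydrogen bond and a weak cobalt-carbon bond, with a new agostic contact from the methyl group at C2 recovering part of the loss, and it expected a mildly uphill step. It expected a somewhat late saddle in which the metal-hydrogen distance stayed short, with Co1-H1 stretching only a little and C2-H1 remaining well above its final length.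

How large is the barrier, then? Values are gas-phase electronic energy, counted from the starting form. The calculation shows a barrier of 3.8 kcal/mol. The barrier belongs to one starting conformer. The forecast of 10.0 kcal/mol for the barrier was 6.2 kcal/mol too high. And does the step climb or descend? The end lies 5.1 kcal/mol below the start. On the end minus the start the forecaster said 4.0 kcal/mol, which is 9.1 kcal/mol too high. Zero-point energy is not part of the electronic energies, while a hydrogen moves in this step.

What happens to the bonds along the way? C2-H1 forms while Co1-H1 and Co1-C2 turn into an agostic contact. The drawing leaves it out, but at the end H1 and C2 are still held by Co1, an agostic contact. How far has H1 travelled at the saddle point? C2-H1 is 1.62 Å at the top of the barrier and 1.17 Å in the final form, and on C2-H1 at the saddle point the forecaster named 1.70 Å, which is 0.08 Å too long. Co1-H1 is 1.49 Å in the starting form, 1.49 Å at the top of the barrier and 1.74 Å in the final form, and for Co1-H1 at the transition state the guess came to 1.55 Å, 0.06 Å too long. At the top of the barrier Co1-C2 stands at 2.13 Å; it is 2.20 Å in the starting form and 2.20 Å in the final form. And the other alkene carbon? Co1-C4 is 2.08 Å at the top of the barrier and 1.95 Å in the final form. In the starting form C4-C2 is 1.36 Å, at the top of the barrier 1.40 Å, in the final form 1.50 Å. Does the phosphine move? At the top of the barrier Co1-P3 reads 2.19 Å; it is 2.16 Å in the starting form and 2.20 Å in the final form. What shape does the moving hydrogen trace at the saddle point? The angle C4-Co1-H1 is 88° at the top of the barrier, and the angle Co1-H1-C2 is 86° at the top of the barrier. No other reactive group of the molecule was tried. Only this step of the cycle was computed. Which carbon ends on cobalt was set by the drawing and not found by the calculation.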